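Take `O=c1o[cH:8][cH:4][cH:9][c:2]1Cl.[CH:3]#[CH:1]>>O=C1O[C@@H:8]2[CH:4]=[CH:9][C@@:2]1(Cl)[CH:3]=[CH:1]2` as the drawing to start from, and ask what stands on the atoms that react. C2 carries the chlorine atom and is bonded to the carbonyl carbon of the ring ester and to C9. C8 carries a hydrogen and is bonded to the ring oxygen and to C4. The other molecule, acetylene `[CH:3]#[CH:1]`, brings C3 and C1, each with one hydrogen. The starting ring has six atoms, one of them an oxygen.

What has to change? Two bonds form, C2-C3 and C8-C1. The product `O=C1O[C@H:8]2[CH:1]=[CH:3][C@:2]1(Cl)[CH:9]=[CH:4]2` has C2 and C8 as its bridgeheads, joined by three bridges of two atoms each: the ester link, the former ring carbons C9 and C4, and the two acetylene carbons. Within the old ring, C9-C4 rises to a double bond, while C2-C9 and C4-C8 drop to a single bond. The triple bond of acetylene ends as a double bond. C2 ends with four bonds to atoms other than hydrogen in every member.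

What varies? Only the group on C2. The four members are the chloro member `O=c1o[cH:8][cH:4][cH:9][c:2]1Cl`, the trimethylsilyl member `C[Si](C)(C)[c:2]1[cH:9][cH:4][cH:8]oc1=O`, the fluoro member `O=c1o[cH:8][cH:4][cH:9][c:2]1F` and the trifluoromethyl member `O=c1o[cH:8][cH:4][cH:9][c:2]1C(F)(F)F`. Two of them, chloro and fluoro, put a halogen atom straight on C2. The other two reach C2 through a central atom with three substituents: a carbon with three fluorines in the trifluoromethyl member, a silicon with three methyl groups in the trimethylsilyl member. Every difference sits on one bond-forming atom, and C8 carries the same hydrogen throughout.

What would one predict from these drawings alone? The forecaster reasoned that two effects would govern the barrier: how the group tunes the electron demand of the ring, and how it tolerates rehybridization at the carbon that becomes quaternary. The forecaster expected that the trifluoromethyl member would have the lowest barrier, because a strong acceptor with little donation would lower the accepting orbital of the ring. Fluoro should come next, because its inductive pull would be partly offset by lone-pair donation and its small size would suit a pyramidalized carbon. Chloro should sit slightly above fluoro, because chlorine would be a weaker donor, a weaker acceptor and a larger atom at the forming C2-C3 bond. The forecaster reasoned that the trimethylsilyl member would have the highest barrier, because the group would donate electrons to the ring and would be much the largest on the reacting carbon.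

Only barriers can test that sequence, and a barrier means nothing until its scale is fixed: unless something else is named, an energy here is an electronic energy at ωB97M-V/def2-TZVP on geometries from B3LYP-D3(BJ)/def2-SVP in the gas phase, and a barrier is counted from the separated molecules. The blind forecast that the barriers would rise in the order the trifluoromethyl member, the fluoro member, the chloro member and the trimethylsilyl member holds as far as the calculation tells them apart: in rising order of the barrier in electronic energy above the separated molecules at ωB97M-V/def2-TZVP//B3LYP-D3(BJ)/def2-SVP in the gas phase: the fluoro member, 21.3 kcal/mol, and the chloro member, 21.9 kcal/mol, and the trifluoromethyl member, 22.2 kcal/mol, about the same; the trimethylsilyl member, 23.7 kcal/mol.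

How wide is the field that any explanation has to cover? The series spans a range of 2.4 kcal/mol between the lowest and the highest value of the barrier in electronic energy above the separated molecules at ωB97M-V/def2-TZVP//B3LYP-D3(BJ)/def2-SVP in the gas phase in the series. A second reading comes from the energies on the optimised geometries themselves, with a range of 2.0 kcal/mol between the lowest and the highest value of the barrier in electronic energy above the separated molecules at B3LYP-D3(BJ)/def2-SVP in the gas phase in the series.

A sceptic next asks what else differs from member to member, one quantity at a time. The plainest candidate depends only on the two ends of the path. In rising order of the reaction energy in electronic energy between the separate, relaxed molecules of the two sides at ωB97M-V/def2-TZVP//B3LYP-D3(BJ)/def2-SVP in the gas phase: the fluoro member, -40.9 kcal/mol, and the trifluoromethyl member, -40.6 kcal/mol, about the same; the chloro member, -39.1 kcal/mol; the trimethylsilyl member, -36.4 kcal/mol.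

Then the saddle point itself, where charges and bond orders have to be defined: charges are IAO charges and bond orders are Wiberg bond orders in the IAO basis, at B3LYP-D3(BJ)/def2-SVP. How far along is the path at that point? The transition state is early in all four members. That statement still needs figures behind it. On average the two forming bonds stand at 34% of their change in bond order at the transition state of the chloro member, and on average the two forming bonds stand at 35% of their change in bond order at the transition state of the trimethylsilyl member. Likewise, on average the two forming bonds stand at 33% of their change in bond order at the transition state of the fluoro member, and on average the two forming bonds stand at 34% of their change in bond order at the transition state of the trifluoromethyl member.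

An average can hide an uneven pair of bonds, so how evenly do they change? The calculation assigns a synchronicity of 0.89 at the transition state of the chloro member, alongside a synchronicity of 0.89 at the transition state of the trimethylsilyl member. The remaining two members have a synchronicity of 0.93 at the transition state of the fluoro member and a synchronicity of 0.90 at the transition state of the trifluoromethyl member. One member allows a direct statement on its two bonds: at the transition state of the fluoro member, C8-C1 and C2-C3 are about equally far along.

What remains is the electron distribution, starting at the atom that bears the group. In rising order of the charge on C2 at the transition state: the trimethylsilyl member, -0.32 e; the trifluoromethyl member, -0.12 e; the chloro member, -0.07 e; the fluoro member, 0.24 e.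

Does the variation reach the other bond-forming ring atom, three bonds from C2? There the optimised structures have a charge of 0.10 e on C8 at the transition state of the chloro member and a charge of 0.10 e on C8 at the transition state of the trimethylsilyl member. The other two members show a charge of 0.09 e on C8 at the transition state of the fluoro member and a charge of 0.11 e on C8 at the transition state of the trifluoromethyl member.

One atom is left to check, the acetylene carbon that bonds to C2. The calculation assigns a charge of -0.17 e on C3 at the transition state of the chloro member and a charge of -0.17 e on C3 at the transition state of the trimethylsilyl member. For the last pair it gives a charge of -0.19 e on C3 at the transition state of the fluoro member and a charge of -0.16 e on C3 at the transition state of the trifluoromethyl member.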